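For the step `c1cc([C:4](/[CH:9]=[CH:7]/COC[CH:8]=[CH2:1])=[CH2:5])ccn1>>c1cc([C:4]2=[CH:9][C@@H:7]3COC[C@H:8]3[CH2:1][CH2:5]2)ccn1`, where on the path between its two ends does the saddle point stand, and where does that place the step among its like?

C7-C8 forms and C5-C1 forms: these are the two new bonds, each between two carbon atoms. Nothing is broken outright: C7-C9, C4-C5 and C8-C1 each drop to a single bond, and C9-C4 rises to a double bond.

As drawn, from left to right, this step is an intramolecular Diels-Alder reaction.

The reactant, `[CH2:1]=[CH:8]COC/[CH:7]=[CH:9]/[C:4](=[CH2:5])c1ccncc1`, is an open-chain ether that carries both reacting units in one molecule. The diene runs through C5, C4, C9 and C7, with double bonds between C4 and C5 and between C7 and C9. The dienophile is the terminal alkene of C8 and C1. Three atoms link the two units: a methylene group on C7, the ether oxygen, and a methylene group on C8.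

Each reacting atom can be read off the drawing in turn. C5 is an unsubstituted methylene end of the diene, and C1 is an unsubstituted methylene end of the dienophile. The new bond C5-C1 therefore joins two carbons that carry hydrogen and nothing else beyond their chain neighbours. C4 is the one diene carbon with a ring on it: a pyridine ring, attached through the ring carbon opposite the nitrogen. C9, next to it, bears a single hydrogen. C7 and C8 each bear one hydrogen and one methylene group of the link, so the new bond C7-C8 joins the two carbons that hold the link.

The product, `[CH:9]1=[C:4](c2ccncc2)[CH2:5][CH2:1][C@@H:8]2COC[C@@H:7]12`, has two new rings. C1, C5, C4, C9, C7 and C8 make up a six-membered carbocycle with its one double bond between C4 and C9, and the pyridine ring stays on C4. C7, C8, the two methylene groups and the oxygen make up a five-membered ring, fused to the carbocycle at C7 and C8. Both of these atoms are stereocentres in the product as drawn. The pyridine ring and the ether oxygen keep all their bonds as drawn.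

Counted from the minimum at the reactant end of the path, the energies are electronic, at B3LYP-D3(BJ)/def2-SVP in the gas phase; how far a bond has come is measured by the share made of its change in Wiberg bond order from end to end of the path. The step has a barrier of 18.5 kcal/mol and a reaction energy of -37.2 kcal/mol. At the saddle point C7-C8 measures 2.23 Å (bond order 0.31) and C5-C1 measures 2.29 Å (bond order 0.35). The 166 steps of its class, computed alike, have a median of 35% for how far the two forming bonds have come at the saddle point, and eight of ten lie between 33% and 38%; here it is 33% on the mean: this step lies at the lower edge of that span, within a point of its end. Up to a reaction energy of -36.3 kcal/mol, their median, these steps make up the more downhill half, with saddle points at a median of 34%; the other half at 37%: in this class the bonds have come less far at the saddle points of the more downhill steps; this step is of the more downhill half. Three classes computed alike, in the order of their median reaction energies, each with that median and with the median of how far the bonds have come at its saddle points: this step's class, 166 steps: -36.3 kcal/mol, 35%; a 1,3-dipolar cycloaddition of an azide to an alkene, 434 steps: -21.0 kcal/mol, 35%; a loss of dihydrogen from a cyclohexa-1,4-diene to an arene, 45 steps: -3.4 kcal/mol, 47%. A next step of this step's class has 3 points to allow for around the class's median: eight of ten or more of its steps keep within that; less far the more downhill that next step is.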